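`C=C[N:8]=[N+:3]=[N-:1].FC[C:2]#[CH:9]>>C=C[n:8]1[n:3][n:1][cH:9][c:2]1CF`

`C=CC[N:8]=[N+:3]=[N-:1].FC[C:2]#[CH:9]>>C=CC[n:8]1[n:3][n:1][cH:9][c:2]1CF`

One class holds both reactions shown: taken from left to right as drawn, either one is a 1,3-dipolar cycloaddition of an azide to an alkyne.

The single change between the two structures stands on N8: the vinyl member carries a vinyl group there, the allyl member an allyl group. On the left-hand side of each reaction stand two separate molecules: the azide, with its nitrogen chain N8, N3, N1, and the alkyne, with its triple bond C2-C9, where C2 bears the fluoromethyl group and C9 a hydrogen. On the right-hand side stands one molecule, with a five-membered ring of N8, N3, N1, C9 and C2. In both members the right-hand side has two bonds that the left-hand side lacks, N8-C2 and N1-C9, and no bond is gone. N3-N1, drawn double in the azide, and C2-C9, drawn triple in the alkyne, are ring bonds on the right-hand side. The changed group is attached to N8, an atom whose bonds change, on both sides of each reaction. In the vinyl member the carbon-carbon double bond of the group stands directly on N8; in the allyl member a methylene stands between N8 and that double bond.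

Reaction energies are ranked with their signs, the more negative being the lower, and not ranked at 1.0 kcal/mol or less apart; the same structures, optimised at B3LYP-D3(BJ)/def2-SVP, are used for both kinds of energy, and the harmonic frequencies come from that level; neither the level nor the medium changes: each number is a reaction energy at B3LYP-D3(BJ)/def2-SVP in the gas phase; right-hand side less left-hand side, taken between the separate, relaxed molecules of the two sides: that is either member's reaction energy; a molecule's zero-point-corrected energy takes in, beside the electronic energy, the energy that its harmonic vibrations keep at absolute zero.

For the reaction energy in electronic energy the calculation returns -74.4 kcal/mol for the vinyl member and -78.8 kcal/mol for the allyl member: the allyl member is lower in reaction energy by 4.4 kcal/mol.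

In the zero-point-corrected energy the vinyl member shows a reaction energy of -69.0 kcal/mol, the allyl member one of -73.4 kcal/mol; the allyl member's reaction energy is the lower of the two, by 4.4 kcal/mol.

The difference, the allyl member's reaction energy less the vinyl member's, is itself a reaction energy: that of a formal exchange, the allyl member's reaction run forwards and the vinyl member's run backwards.

The shifts from electronic energy to the zero-point-corrected energy are +5.4 kcal/mol (the vinyl member) and +5.4 kcal/mol (the allyl member): the difference stays at -4.4 kcal/mol, the same to the tenth.

For this class the count runs over 420 pairs, which draw on 327 reactions: one reaction energy shifts by 5.0 kcal/mol and a pair's difference by 0.1 kcal/mol (median sizes); in eight pairs out of ten the difference changes by 0.3 kcal/mol at most; 264 pairs can be ranked in electronic energy, and in the zero-point-corrected energy the ranking is unchanged in 255, reversed in none and lost, as too close, in 9; that count includes this pair.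

If a further pair from the class is to be judged, estimate the difference in the zero-point-corrected energy by the one in electronic energy; eight times out of ten the two lie within 0.3 kcal/mol; the ranking is kept in 255 of 264 ranked pairs; the 0.1 kcal/mol of a difference compares with 5.0 kcal/mol for a reaction energy on its own: at least double; agreement between the two settings is counted; the accuracy of the harmonic treatment is a separate matter.

In this pair the difference is the same to the tenth at both settings, within the rule's 0.3 kcal/mol; and the allyl member keeps the lower reaction energy from electronic energy to the zero-point-corrected energy.

How often such an estimate holds was counted on some computed cases of the class; for further cases it may hold less often.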